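`C[C@@:2]1([CH:1]=O)[CH:7]=[CH:5][CH:6]=[C:8]1Cl>>C[C:2]1=[C:8](Cl)[CH:6]=[CH:5][C@H:7]1[CH:1]=O`

`COc1ccccc1[C:8]1=[CH:6][CH:5]=[CH:7][C@:2]1(C)[CH:1]=O>>COc1ccccc1[C:8]1=[C:2](C)[C@@H:7]([CH:1]=O)[CH:5]=[CH:6]1`

Each of the two reactions drawn here, read from left to right, is a [1,5]-sigmatropic shift of an acyl group around a cyclopentadiene ring.

In the chloro member and the 2-methoxyphenyl member alike, the reactant is a ring of five carbon atoms, running C2, C7, C5, C6, C8 around the ring. C2 is the one saturated ring atom; it carries a methyl group and a formyl group, whose carbon is C1. The two ring double bonds are C7-C5 and C6-C8, joined by the single bond C5-C6. In the same step for both members, C1-C7 forms and C1-C2 breaks, so the formyl group passes from C2 to the neighbouring ring atom C7. Within the ring, C2-C8 rises to a double bond and C5-C6 rises to a double bond, while C7-C5 drops to a single bond and C6-C8 drops to a single bond. The methyl group stays on C2. The one group that differs is the substituent on C8: a chlorine atom in the chloro member, and in the 2-methoxyphenyl member a benzene ring bonded to C8 through one ring carbon, with a methoxy group on the adjacent ring carbon. C8 is the ring neighbour of C2, the atom that loses C1. Each product is again a cyclopentadiene, with C7 now the saturated ring atom, bearing a hydrogen and the formyl group, and with the methyl group on C2 and the varied group on C8, the two ends of the new double bond.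

No structure is optimised anew for the other kind of energy: geometries and harmonic frequencies are those of B3LYP-D3(BJ)/def2-SVP; all barriers here come from one level, B3LYP-D3(BJ)/def2-SVP, in the gas phase; at 1.0 kcal/mol or less a gap counts as too close to call; a barrier means, for both members, the height above the reactant at its lowest located minimum; the free energies are for 298.15 K, each molecule taken as an ideal gas at 1 atm. The chloro member comes to a barrier of 14.0 kcal/mol in electronic energy, the 2-methoxyphenyl member to one of 15.4 kcal/mol; between the two lies a gap of 1.4 kcal/mol, the chloro member being the lower. The barriers in free energy are 13.7 kcal/mol for the chloro member and 14.4 kcal/mol for the 2-methoxyphenyl member: 0.7 kcal/mol apart, and so too close to call. From electronic energy to free energy the chloro member's barrier moves by -0.3 kcal/mol and the 2-methoxyphenyl member's by -1.0 kcal/mol; taken as the 2-methoxyphenyl member's barrier less the chloro member's, the gap is +1.4 kcal/mol in electronic energy and +0.7 kcal/mol in free energy, a move of 0.7 kcal/mol. For the 155 pairs counted in this class, which 129 reactions make up, by size, the median move is 0.6 kcal/mol for a barrier and 0.5 kcal/mol for a gap, and eight gaps of ten move by 1.0 kcal/mol or less; where the gap is called in electronic energy, in 65 pairs, the order holds in free energy in 55, turns in none and is too close to call in 10; the count holds this pair too. When a further pair of the class is taken up, the gap in electronic energy carries over to free energy as it is, within 1.0 kcal/mol in eight cases of ten; against a gap's 0.5 kcal/mol, a barrier's own median move is 0.6 kcal/mol: more, but not twice as much; how true the harmonic treatment is lies outside these numbers. This pair's own move of the gap, 0.7 kcal/mol, lies within the 1.0 kcal/mol of eight in ten; the pair's order, called in electronic energy, comes too close to call in free energy.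

How often such an estimate holds was counted on some computed cases of the class; for further cases it may hold less often.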